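What did the forecaster ask first on seeing `Cl[C:10]([CH:8]=[C:5]=[O:6])=[O:3].COC(=O)c1ccc([C:2](C)=[O:7])cc1>>COC(=O)c1ccc([C@@:2]2(C)[O:3][C:10](Cl)=[CH:8][C:5](=[O:6])[O:7]2)cc1`: which of the new contacts would carry the step?

As drawn, from left to right, this step is a [4+2] cycloaddition of an alpha-oxoketene with a carbonyl compound to a 1,3-dioxin-4-one.

Partner A is `[O:6]=[C:5]=[CH:8][C:10](=[O:3])Cl`, which bears O3, C5, O6, C8 and C10, and partner B is `COC(=O)c1ccc([C:2](C)=[O:7])cc1`, which bears C2 and O7.

The drawings settle a few things. In partner A, C10 carries the chlorine and a double bond to O3, and C8 links C10 to C5, the central ketene carbon, which bears O6. In partner B, C2 carries a methyl group, an aromatic ring with an ester group on it, and a double bond to O7. Two bonds form, O3-C2 and C5-O7. The drawn product holds a six-membered ring. In that ring, C2 bears both O3 and O7, and C10 still bears the chlorine.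

The rest had to be reasoned. The forecaster reasoned that C5 would be strongly electrophilic and that O7 would be the most nucleophilic site of partner B. It expected attack of O7 on C5 to be the opening event. O3 was thought to close onto C2 only afterwards, and the chlorine on C10 was expected to weaken O3 as a donor. The forecaster concluded that C5-O7 should be short at the transition state and that O3-C2 should still be long.

The height of the barrier needed a second line of thought. The forecaster judged that ketenes of this kind would add readily to carbonyl groups. It also judged that this ketone would be a comparatively poor partner, with the ester group on the ring expected to reduce the nucleophilicity of O7.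

The forecaster then pictured one bond substantially formed and the other hardly begun. It concluded that the transition state would sit centrally between reactant and product.

What has to be known to test all this? The geometry of the saddle point comes before anything else, and the contact at C5 is the place to start. The optimised structure has a C5-O7 distance of 1.75 Å at the transition state. The forecast of 1.85 Å for C5-O7 is 0.10 Å longer than the calculated value and counts as a hit.

And the contact at C2? The same structure has an O3-C2 distance of 2.29 Å. The forecast of 2.40 Å for O3-C2 is 0.11 Å longer than the calculated value and counts as a hit.

A distance needs a yardstick, and the end of the path supplies one: the calculation arrives at an O3-C2 distance of 1.45 Å at the product end of the path and a C5-O7 distance of 1.39 Å.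

How high does the path climb to reach that geometry? What follows is free energy (harmonic, 1 atm) at ωB97M-V/def2-TZVP on geometries from B3LYP-D3(BJ)/def2-SVP in the gas phase wherever nothing else is named, with each barrier counted from the complex of the two partners. The calculation gives a barrier of 15.5 kcal/mol in free energy (harmonic, 1 atm) above the complex of the two partners at ωB97M-V/def2-TZVP//B3LYP-D3(BJ)/def2-SVP in the gas phase. The blind forecast of 24.0 kcal/mol for the barrier in free energy (harmonic, 1 atm) above the complex of the two partners at ωB97M-V/def2-TZVP//B3LYP-D3(BJ)/def2-SVP in the gas phase lies 8.5 kcal/mol over the calculated value.

Where does the path end in energy? The two ends are separated by a reaction energy in free energy (harmonic, 1 atm) between the minima at the two ends of the path at ωB97M-V/def2-TZVP//B3LYP-D3(BJ)/def2-SVP in the gas phase that comes to -3.8 kcal/mol.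

Which way does electron density travel on the way up? The frontier orbitals are the first thing to ask. Partner B offers the HOMO of partner B at -7.1 eV at B3LYP-D3(BJ)/def2-SVP, and partner A offers the LUMO of partner A at -2.4 eV at B3LYP-D3(BJ)/def2-SVP. The gap from the HOMO of partner B to the LUMO of partner A at B3LYP-D3(BJ)/def2-SVP, 4.7 eV, is smaller than the gap from the HOMO of partner A to the LUMO of partner B at B3LYP-D3(BJ)/def2-SVP, 5.6 eV.

The saddle point itself has to be consulted next. Bond orders are Wiberg bond orders in the IAO basis and charges are IAO charges, at B3LYP-D3(BJ)/def2-SVP. Partner B has given up 0.27 e of charge at the transition state, and partner A has taken up 0.27 e of charge at the transition state.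

Where on partner B does that show? The calculation sets a charge of -0.40 e on O7 at the reactant end of the path beside a charge of -0.33 e on O7 at the transition state, and a charge of 0.38 e on C2 at the reactant end of the path beside a charge of 0.43 e on C2 at the transition state. On partner A the pairs are a charge of -0.39 e on O3 at the reactant end of the path with a charge of -0.44 e on O3 at the transition state, and a charge of 0.51 e on C5 at the reactant end of the path with a charge of 0.48 e on C5 at the transition state.

Lengths alone leave open how much bonding exists at the saddle point, and bond orders address that. The calculation has C5-O7 with a bond order of 0.46 and O3-C2 with a bond order of 0.11. What of the bonds already present? The saddle point has C2-O7 with a bond order of 1.54, O3-C10 with a bond order of 1.66 and O6-C5 with a bond order of 1.92. Along the chain of partner A it has C10-C8 with a bond order of 1.27 and C8-C5 with a bond order of 1.37.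

How far is that along the whole road? C5-O7 has covered 47% of the way to its product bond order, while O3-C2 has covered 13% of the way to its product bond order. On average the two forming bonds stand at 30% of their change in bond order, and the calculation assigns a synchronicity of 0.43 at the transition state.

One question remains: where on the path does the saddle point stand? The blind forecast that the transition state would be central does not hold: this is an early transition state.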